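Bonds to make and break in `C[C:6]1(C)[CH:7]=[C:2](c2cccc([N+](=O)[O-])c2)[CH:4]=[CH:9][S:3]1>>C[C:6](C)=[CH:7]/[C:2](c1cccc([N+](=O)[O-])c1)=[CH:4]\[CH:9]=[S:3]`: S3-C6 has to break, and no two atoms that stand apart in the reactant get joined. The step drawn here, read from left to right, is a six-electron ring opening of a 2H-thiopyran, in which the bond from sulfur to the saturated ring carbon breaks, to an open-chain thiocarbonyl compound with a cis middle double bond.

The reactant is a six-membered ring of five carbons and one sulfur, running S3, C6, C7, C2, C4, C9 and back to S3. C6 is the saturated ring carbon, and it carries two methyl groups. C7-C2 and C4-C9 are the two ring double bonds. C2 bears a meta-nitrophenyl group. C7, C4 and C9 each carry one hydrogen, and S3 carries none, its two single bonds going to C6 and C9.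

The six electrons in the name of the class are the pair of S3-C6 and the pairs of the two ring double bonds. In the drawing, C7-C2 drops to a single bond and C4-C9 drops to a single bond. C6-C7 rises to a double bond, C2-C4 rises to a double bond, and S3-C9 rises to a double bond.

The product is an open chain with a new thiocarbonyl end, where S3 is bound to C9 alone. At the other end, C6 is now a doubly bonded carbon bearing its two methyl groups, and the meta-nitrophenyl group stands on the new double bond at C2.

Counted from the reactant at its lowest located minimum: electronic energies, gas phase, geometries from B3LYP-D3(BJ)/def2-SVP throughout. +0.3 kcal/mol: by so much this step's barrier moves from B3LYP-D3(BJ)/def2-SVP, 21.7 kcal/mol, to B3LYP-D3(BJ)/def2-TZVP, 22.0 kcal/mol. The moves of 290 steps computed alike in its class have the median +0.3 kcal/mol; between +0.1 kcal/mol and +0.7 kcal/mol fall eight of ten moves: this step lies inside that span. A small median move, +0.3 kcal/mol: the allowance is what to mind; take the barrier at B3LYP-D3(BJ)/def2-SVP of a next step computed alike and add the median of its class; the barrier at B3LYP-D3(BJ)/def2-TZVP should lie within 0.4 kcal/mol of that: eight of ten or more of the counted steps lay inside. Left as it stands, this step's 21.7 kcal/mol at B3LYP-D3(BJ)/def2-SVP lies 0.3 kcal/mol from its barrier at B3LYP-D3(BJ)/def2-TZVP; after the median is added the sum, 22.0 kcal/mol, stands 0.0 kcal/mol away, within the allowance. The 290 steps counted include this step. On the same geometries the more reliable ωB97M-V/def2-TZVP gives this step a barrier of 30.1 kcal/mol.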